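A: Take the groups on the reacting atoms in `COC(=O)c1ccc(S[C:7]([O:6][CH2:8][CH:2]=[CH2:9])=[S:3])cc1>>COC(=O)c1ccc(S[C:7](=[O:6])[S:3][CH2:9][CH:2]=[CH2:8])cc1`. C7 carries the doubly bonded S3, the ether oxygen O6 and a second sulfur, which bears a benzene ring with a methyl ester para to that sulfur.

B: And on O6?

A: An allyl group, tied through its methylene C8, with C2 next to it and the methylene C9 at the terminus.

B: Which bonds must change?

A: S3-C9 forms and O6-C8 breaks. C7-O6 rises to a double bond and S3-C7 drops to a single bond. C8-C2 rises to a double bond and C2-C9 drops to a single bond. The reacting atoms form a ring of six atoms, a boat at the transition state.

B: As drawn, from left to right, this step is a concerted [3,3] rearrangement of an O-allylic thiono compound to the S-allylic thiolo compound.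

A: The forecaster reasoned that trading a weak carbon-sulfur double bond and a carbon-oxygen single bond for a carbon-oxygen double bond and a carbon-sulfur single bond would supply a strong driving force. It reasoned that the aryl thio group should make S3 a better nucleophilic partner for C9 and should weaken O6-C8, and that both effects would lower the barrier against an all-carbon shift.

B: And the course of the two main bonds?

A: The forecaster reasoned that the strong driving force and the large, polarizable sulfur would leave the new sulfur-carbon bond only loosely formed at the transition state. It expected the oxygen-carbon bond to be substantially stretched by then. The forecaster concluded that the transition state would be early. It expected cleavage of O6-C8 to run ahead of formation of S3-C9. Both events should fall within a single stage, with no intermediate expected.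

B: What conventions apply to the numbers?

A: For the energies, energies are given in electronic energy at B3LYP-D3(BJ)/def2-SVP in the gas phase, unless something else is named, and a barrier is counted from the minimum at the reactant end of the path. For the bonds, bond orders are Wiberg bond orders in the IAO basis and charges are IAO charges.

B: Where do S3-C9 and O6-C8 stand on the climb?

A: 24% into the stretch of the path in which the bonds change, the electronic energy at B3LYP-D3(BJ)/def2-SVP in the gas phase stands at 22.6 kcal/mol above the minimum at the reactant end of the path; S3-C9 is 2.69 Å long (bond order 0.17), O6-C8 is 1.77 Å long (0.57).

B: Where does the transition state lie?

A: The transition state lies at 34% of the stretch of the path in which the bonds change. The blind forecast that the transition state would be early does not hold: judged by how far the bond changes have come at the transition state, 40% on average (under 40% early, over 60% late), the transition state is central; the per cent of the stretch says where it lies on the way, which is another measure. On the course of the path, the blind forecast that the path would run in one stage holds: the path runs in one stage.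

B: Do the two bonds change together or one after the other?

A: The forecast that O6-C8 would change before S3-C9 along the path holds: along the path S3-C9 lags behind O6-C8. O6-C8 reaches half of its change at 33% of the stretch of the path in which the bonds change, and S3-C9 reaches half of its change at 50% of that stretch.

B: How high is the climb?

A: The calculation arrives at a barrier of 29.2 kcal/mol in electronic energy above the minimum at the reactant end of the path at ωB97M-V/def2-TZVP//B3LYP-D3(BJ)/def2-SVP in the gas phase. The path itself has a barrier of 23.9 kcal/mol in electronic energy above the minimum at the reactant end of the path at B3LYP-D3(BJ)/def2-SVP in the gas phase. The blind forecast of 25.0 kcal/mol for the barrier in electronic energy above the minimum at the reactant end of the path at B3LYP-D3(BJ)/def2-SVP in the gas phase was 1.1 kcal/mol too high, which counts as a hit.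

B: And S3-C9 and O6-C8 beyond the saddle point?

A: 51% into the stretch of the path in which the bonds change, the electronic energy at B3LYP-D3(BJ)/def2-SVP in the gas phase stands at 20.9 kcal/mol above the minimum at the reactant end of the path; S3-C9 is 2.48 Å long (bond order 0.51), O6-C8 is 2.10 Å long (0.20). The point at 51% of that stretch is not the path's end: its energy stands 35.1 kcal/mol above the minimum at the product end of the path. The calculation finds a -14.2 kcal/mol reaction energy in electronic energy between the minima at the two ends of the path at B3LYP-D3(BJ)/def2-SVP in the gas phase.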